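`CC(=O)N1[CH2:1][CH:7]=[C:2]([Si](C)(C)C)[CH2:8]1`

How much does one group on C2 matter to a step that strips two hydrogens off a ring?

The trimethylsilyl member is `CC(=O)N1[CH2:1][CH:7]=[C:2]([Si](C)(C)C)[CH2:8]1>>CC(=O)n1[cH:1][cH:7][c:2]([Si](C)(C)C)[cH:8]1.[H][H]`, and the methyl member is `CC(=O)N1[CH2:1][CH:7]=[C:2](C)[CH2:8]1>>CC(=O)n1[cH:1][cH:7][c:2](C)[cH:8]1.[H][H]`. Each reactant has a five-membered ring with an acetyl group on its nitrogen. C1 and C8 are the two methylene carbons beside that nitrogen, and C7-C2 is the double bond. Reading across the arrow, H1 leaves C1, H8 leaves C8, and the two hydrogens pair off as a molecule of hydrogen. So H1-H8 forms, H1-C1 breaks and C8-H8 breaks. Around the ring, C1-C7 rises to a double bond, C2-C8 rises to a double bond, and C7-C2 drops to a single bond.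

The one thing changed is the group on C2: trimethylsilyl in one member, methyl in the other. C2 has no bond to hydrogen to lose, and it sits right next to C8, which gives up H8. C1 is two bonds away from it, through C7. Two things are open. Does the change reach the barrier at all, and by how much? And does it show up at its neighbour C8, or also at C1?

Unless something else is named, an energy here is an electronic energy at ωB97M-V/def2-TZVP on geometries from B3LYP-D3(BJ)/def2-SVP in the gas phase, and a barrier is counted from the reactant at its lowest located minimum. For this pair, going from the methyl member to the trimethylsilyl member lowers the barrier in electronic energy above the reactant at its lowest located minimum at ωB97M-V/def2-TZVP//B3LYP-D3(BJ)/def2-SVP in the gas phase by 1.6 kcal/mol, from 61.4 kcal/mol to 59.8 kcal/mol.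

Now each transition state, bond by bond. By bond order is meant the Wiberg bond order in the IAO basis, by charge the IAO charge, at B3LYP-D3(BJ)/def2-SVP. C8-H8 is the breaking bond beside the changed group, and C8 is the place to look. The charge on C8 at the transition state of the trimethylsilyl member, -0.07 e, is more positive than that at the transition state of the methyl member, -0.10 e. Then the remote breaking bond, H1-C1. On C1 the methyl member has -0.07 e on C1 at the transition state of the methyl member, and the trimethylsilyl member shows -0.09 e on C1 at the transition state of the trimethylsilyl member.

How do the two breaking bonds stand against each other inside each member? At the transition state of the methyl member, C8-H8 and H1-C1 are about equally far along, and at the transition state of the trimethylsilyl member, H1-C1 and C8-H8 are about equally far along. Now H1-H8 and the two hydrogens it joins. The two members are about the same in the mean share of their change in bond order that the three forming and breaking bonds have made, the charge on H1, the charge on H8 and the synchronicity, all at the transition state.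

Where on the path does the saddle point stand? The transition state is central in both members. And where does the step end? The reaction energy in electronic energy between the separate, relaxed molecules of the two sides at ωB97M-V/def2-TZVP//B3LYP-D3(BJ)/def2-SVP in the gas phase for the trimethylsilyl member, 16.2 kcal/mol, is lower than that for the methyl member, 18.3 kcal/mol.

One last look at the two barriers, with the method that made the geometries: the barrier in electronic energy above the reactant at its lowest located minimum at B3LYP-D3(BJ)/def2-SVP in the gas phase for the trimethylsilyl member, 57.1 kcal/mol, is lower than that for the methyl member, 58.6 kcal/mol.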